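In `CN(C)C(=O)[C:1](=[CH2:4])[CH2:2][N:7]=[N+:5]=[N-:6]>>CN(C)C(=O)[C:1]([CH2:4][N:6]=[N+:5]=[N-:7])=[CH2:2]`, the bond N6-C4 has to form and the bond N7-C2 has to break. The atoms are linked in the sequence N6, N5, N7, C2, C1, C4, and the new bond joins the two ends of that chain. In the reactant, C2 is a methylene carbon that bears the azide through N7, C4 is the methylene end of the double bond to C1, and C1 carries the dimethylamide group. N6 is the terminal nitrogen of the azide. As drawn, C2-C1 rises to a double bond, and C1-C4 drops to a single bond. As drawn, from left to right, this step is a [3,3]-sigmatropic shift of an allylic azide (Winstein rearrangement). The molecules on the two sides of this step are the same, though atoms have changed places: the step is degenerate.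

How high is the saddle point that lies between these two ends? How far does that figure move from one kind of energy to the next, and where does the path end relative to its start? Energies need a stated frame: the setting, unless another is named: electronic energy, ωB97M-V/def2-TZVP//B3LYP-D3(BJ)/def2-SVP, the gas phase, with a barrier measured from the reactant at its lowest located minimum. The calculation places the saddle point at a barrier of 28.8 kcal/mol at ωB97M-V/def2-TZVP//B3LYP-D3(BJ)/def2-SVP in the gas phase, in electronic energy, above the reactant at its lowest located minimum.

The same saddle point now takes one kind of energy after another. With zero-point energy included, the computed value is a barrier of 27.8 kcal/mol at ωB97M-V/def2-TZVP//B3LYP-D3(BJ)/def2-SVP in the gas phase, in electronic energy with zero-point energy, above the reactant at its lowest located minimum. On the level of the geometries, at B3LYP-D3(BJ)/def2-SVP in the gas phase, electronic energy with zero-point energy in place of electronic energy moves the barrier, counted from the reactant at its lowest located minimum, by 1.0 kcal/mol: the two values count as about the same. Enthalpy is the next kind, and here the calculation arrives at a barrier of 27.3 kcal/mol at ωB97M-V/def2-TZVP//B3LYP-D3(BJ)/def2-SVP in the gas phase, in enthalpy, above the reactant at its lowest located minimum. On the level of the geometries again, at B3LYP-D3(BJ)/def2-SVP in the gas phase, enthalpy in place of electronic energy lowers the barrier, counted from the reactant at its lowest located minimum, by 1.5 kcal/mol. Free energy in the harmonic treatment comes out as a barrier of 29.0 kcal/mol at ωB97M-V/def2-TZVP//B3LYP-D3(BJ)/def2-SVP in the gas phase, in free energy (harmonic, 1 atm), above the reactant at its lowest located minimum.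

The treatment of low modes after Grimme places the entropy of each vibration between that of a harmonic oscillator and that of a free rotor, the softer the vibration the closer to the rotor, while zero-point energy and enthalpy stay harmonic. With this treatment, the computed value is a barrier of 28.5 kcal/mol at ωB97M-V/def2-TZVP//B3LYP-D3(BJ)/def2-SVP in the gas phase, in free energy (low modes after Grimme, 1 atm), above the reactant at its lowest located minimum.

The standard state is the remaining choice. The harmonic treatment at the molar standard state gives a barrier of 29.0 kcal/mol at ωB97M-V/def2-TZVP//B3LYP-D3(BJ)/def2-SVP in the gas phase, in free energy (harmonic, 1 M), above the reactant at its lowest located minimum. The treatment after Grimme at the molar standard state gives a barrier of 28.5 kcal/mol at ωB97M-V/def2-TZVP//B3LYP-D3(BJ)/def2-SVP in the gas phase, in free energy (low modes after Grimme, 1 M), above the reactant at its lowest located minimum.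

The path ends with a 3.2 kcal/mol reaction energy at ωB97M-V/def2-TZVP//B3LYP-D3(BJ)/def2-SVP in the gas phase, in electronic energy, between the minima at the two ends of the path. The geometry level has a 3.3 kcal/mol reaction energy at B3LYP-D3(BJ)/def2-SVP in the gas phase, in electronic energy, between the minima at the two ends of the path.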